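What changes in the step `C[C:9](Cl)=[C:4]=O.C1C[CH:6]=[CH:8]1>>C[C@:9]1(Cl)[C:4](=O)[C@@H:8]2CC[C@H:6]12`, and what does its barrier come to in two kinds of calculation, set beside other steps of its class? The step drawn here, read from left to right, is a [2+2] cycloaddition of a ketene with an alkene to a cyclobutanone.

Two bonds have to be made, C9-C6 and C4-C8, and nothing is broken outright: C9-C4 drops to a single bond, and C8-C6 drops to a single bond. On the left stands the ketene. C4 is the central carbon of its two cumulated double bonds, joined to C9 on one side and to its oxygen on the other, and it carries no further substituent. C9 is the substituted end of the ketene; it bears a methyl group and a chlorine atom, and no hydrogen. The alkene partner is cyclobutene, a four-membered ring made of C6, C8 and two methylene carbons. C6 and C8 are its alkene carbons. Each bears one hydrogen and one methylene carbon, and the two methylene carbons are bonded to each other, so the double bond lies inside the ring. The labels pair the ends: C9, the carbon with the methyl group and the chlorine, bonds to C6, and C4, the carbon with the oxygen, bonds to C8.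

The product holds a new four-membered ring of C9, C4, C8 and C6, a cyclobutanone with its carbonyl group at C4, and this ring shares the C8-C6 bond with the original ring. C9 now bears the methyl group, the chlorine, C4 and C6, and the drawing gives C9, C8 and C6 each a defined configuration.

Geometries from B3LYP-D3(BJ)/def2-SVP; on them electronic energies in the gas phase, barriers from the separated molecules. From M06-2X/def2-TZVP to ωB97M-V/def2-TZVP this step's barrier goes from 11.9 kcal/mol to 12.6 kcal/mol: by +0.7 kcal/mol. That move has a median of +0.1 kcal/mol in its class (86 steps computed alike) and runs from -0.5 kcal/mol to +0.5 kcal/mol in eight of ten: this step lies over the upper end of that span. Between M06-2X/def2-TZVP and ωB97M-V/def2-TZVP the class's median move is small, +0.1 kcal/mol: on a next step of this class computed alike it is the allowance that counts: 0.6 kcal/mol around the barrier at M06-2X/def2-TZVP with the median added, as in eight of ten or more of these steps. Held against this step: the sum, 12.0 kcal/mol, lies 0.6 kcal/mol from the barrier at ωB97M-V/def2-TZVP, 12.6 kcal/mol: inside the allowance.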